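`C[Si](C)(C)Cc1ccc[n:3][c:6]1[N:5]=[N+:2]=[N-:9]>>C[Si](C)(C)Cc1ccc[n:3]2[c:6]1[n:5][n:2][n:9]2`

`COc1ccc[n:3][c:6]1[N:5]=[N+:2]=[N-:9]>>COc1ccc[n:3]2[c:6]1[n:5][n:2][n:9]2`

The two reactions shown share their class: either one, taken from left to right as drawn, is an azide-tetrazole ring closure.

The single change: the (trimethylsilyl)methyl member carries a (trimethylsilyl)methyl group on its pyridine ring where the methoxy member carries a methoxy group. Left-hand side, both members: a pyridine ring with an azide chain on C6, the ring carbon bonded to the ring nitrogen N3. From C6 the chain runs N5, N2, N9, with a formal plus on N2 and a formal minus on N9. Right-hand side, both members: a neutral fused bicycle, in which a five-membered ring of N3, C6, N5, N2 and N9 shares the N3-C6 bond with the six-membered ring. The one new bond is N3-N9, and it closes that five-membered ring. No bond between two atoms is gone on the right. C6-N5 gains double-bond character, and N5-N2 and N2-N9 give up double-bond character. The formal charges on N2 and N9 are gone. On the left-hand side the varied group sits next to an atom whose bonds change: on the ring carbon bonded to C6. On the right-hand side it stands on that same carbon, which neighbours the fusion atom C6.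

In the solvent model no structure is relaxed again: reactants and products stand as optimised in the gas phase; reaction energies are ranked with their signs, the more negative being the lower, and not ranked at 1.0 kcal/mol or less apart; only the medium changes; the reaction energies stay electronic and at B3LYP-D3(BJ)/def2-SVP; a reaction energy is, for both members, the difference between the reactant and the product, each at its lowest located minimum, left-hand side subtracted from right-hand side.

The reaction energies in the gas phase are -0.9 kcal/mol (the (trimethylsilyl)methyl member) and -1.2 kcal/mol (the methoxy member): a difference of 0.3 kcal/mol, too close to call.

In a conductor-like polarizable continuum model of acetonitrile the reaction energy of the (trimethylsilyl)methyl member is -6.2 kcal/mol and that of the methoxy member -3.8 kcal/mol: the (trimethylsilyl)methyl member is lower in reaction energy by 2.4 kcal/mol.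

The difference, the methoxy member's reaction energy less the (trimethylsilyl)methyl member's, is what a formal exchange would cost or give: the methoxy member's reaction forwards together with the (trimethylsilyl)methyl member's backwards.

From the gas phase to the conductor-like model of acetonitrile, -5.3 kcal/mol is the shift of the (trimethylsilyl)methyl member's reaction energy and -2.6 kcal/mol that of the methoxy member's: the difference goes from -0.3 kcal/mol to +2.4 kcal/mol, a change of 2.7 kcal/mol.

The count for this class covers 217 pairs built from 176 reactions: the median sizes are 5.8 kcal/mol for the shift of a reaction energy and 0.4 kcal/mol for the change of a difference; in eight pairs out of ten the change stays at 0.7 kcal/mol or less; a lower member can be named in the gas phase in 57 pairs: in the conductor-like model of acetonitrile the same member is lower in 43, the other in none, and the call is too close in 14; the pairs counted for the class include this pair.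

For a pair of the class that was not counted, take the difference in the conductor-like model of acetonitrile to be its value in the gas phase: within 0.7 kcal/mol of that value eight times out of ten; of the 57 ranked pairs the ranking survives in 43; a difference changes by 0.4 kcal/mol in the median, a reaction energy on its own shifts by 5.8 kcal/mol: at least twice as much; what is measured is the change of medium, not the error of the continuum model.

This pair's own difference changes by 2.7 kcal/mol between the two settings, outside the rule's 0.7 kcal/mol; the call is too close in the gas phase; in the conductor-like model of acetonitrile the lower reaction energy belongs to the (trimethylsilyl)methyl member.

How often such an estimate holds was counted on some computed cases of the class; for further cases it may hold less often.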